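The bonds that have to be made and broken can be read by their atom labels from the drawing: `COC(=O)[C:3](C(C)=O)=[N+:4]=[N-:2].FC(F)(F)[C:8]#[CH:9]>>COC(=O)[C@@:3]1(C(C)=O)[N:4]=[N:2][CH:9]=[C:8]1C(F)(F)F`. The step drawn here, read from left to right, is a 1,3-dipolar cycloaddition of a diazo compound to an alkyne.

C3-C8 and N2-C9 are the two bonds to make, and each one links the two molecules. Neither exists in the starting materials. On the breaking side the list is empty: two bonds form and none breaks outright. C8-C9, a triple bond in the alkyne, drops to a double bond, and C3-N4, a double bond in the diazo compound, drops to a single bond.

The diazo compound `COC(=O)[C:3](=[N+:4]=[N-:2])C(C)=O` has one central carbon, C3, which carries a methyl ester group, an acetyl group and the diazo unit of N4 and N2. C3 bears no hydrogen. As drawn, C3 has a double bond to N4, N4 has a double bond to N2, N4 carries a positive formal charge, and N2, the end atom of the unit, carries a negative formal charge.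

The alkyne `[CH:9]#[C:8]C(F)(F)F` has three carbons. C8 carries the trifluoromethyl group and C9 carries one hydrogen, so this is a terminal alkyne.

The drawing pairs C3 with C8 and N2 with C9. The carbon with the trifluoromethyl group therefore ends up bonded to the carbon with the two carbonyl groups, and the end nitrogen ends up bonded to the alkyne carbon with the hydrogen.

What is new in the product `COC(=O)[C@@:3]1(C(C)=O)[N:4]=[N:2][CH:9]=[C:8]1C(F)(F)F` is a five-membered ring made of C3, N4, N2, C9 and C8, with no formal charges left. C3 now carries four different groups, the ester, the acetyl, N4 and C8, and the product is drawn as one stereoisomer. C8 keeps the trifluoromethyl group, C9 keeps its hydrogen, and a double bond joins these two ring carbons, with a double bond between the two ring nitrogens as well.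

Counted from the separated molecules; in this class two molecules meet at the saddle point; all at B3LYP-D3(BJ)/def2-SVP, geometries and harmonic frequencies too, as ideal gases at 298.15 K and 1 atm each. Added here are the changes in zero-point energy and thermal enthalpy and the entropy term, which is minus the temperature times the change in entropy. In electronic energy 15.3 kcal/mol, in free energy 27.8 kcal/mol: this reaction's correction comes to +12.5 kcal/mol. The entropy term alone comes to +12.2 kcal/mol: at the saddle point two molecules move as one unit, and free motion has turned into vibration. Over 227 counted reactions of the class: a median of +12.8 kcal/mol, +11.6 kcal/mol to +14.4 kcal/mol for four in five; here it lies inside that range. What to try on a further reaction of the class: add 12.8 kcal/mol, allow a margin of 1.6 kcal/mol; at least four cases in five stayed inside that. This reaction's own sum, 28.1 kcal/mol, misses the computed 27.8 kcal/mol by 0.3 kcal/mol: inside the margin.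

How often such an estimate holds was counted on some computed cases of the class; for further cases it may hold less often.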